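`C[C:3]1(C(F)(F)F)[CH2:6][C:8](=O)[CH2:1]1`

Two groups sit on C3: a methyl group and a trifluoromethyl group. C8 carries the carbonyl oxygen, and C1 and C6 are methylene carbons, each bonded to both C3 and C8. The step as drawn is `C[C:3]1(C(F)(F)F)[CH2:6][C:8](=O)[CH2:1]1>>C[C:3](C(F)(F)F)=[CH2:1].O=[C:8]=[CH2:6]`.

As drawn, from left to right, this step is a [2+2] cycloreversion of a cyclobutanone to a ketene and an alkene.

What stands on the left? One molecule, the cyclobutanone `CC1(C(F)(F)F)CC(=O)C1`, whose ring holds four carbons.

What stands on the right? Two separate molecules. One is the alkene `[CH2:1]=[C:3](C)C(F)(F)F`: its double bond joins C3, which bears the methyl and trifluoromethyl groups, to C1, which bears two hydrogens. The other is the ketene `[CH2:6]=[C:8]=O`: C6 bears two hydrogens and is double-bonded to C8, which is double-bonded to the oxygen.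

Which bonds are gone? C6-C3 breaks, and C1-C8 breaks. These two ring bonds share no atom, and no bond joins the two molecules on the right.

Which bonds are new? No pair of atoms is newly joined. C3-C1 rises to a double bond, and C6-C8 rises to a double bond; each of them is a single bond of the ring on the left.

All energies are electronic energies in the gas phase; by reaction energy is meant the difference between the separate, relaxed molecules of the two sides; one set of geometries, optimised at B3LYP-D3(BJ)/def2-SVP, serves both levels. At M06-2X/def2-TZVP this step's reaction energy is 26.0 kcal/mol; at ωB97M-V/def2-TZVP it is 28.3 kcal/mol; the shift is +2.3 kcal/mol. Within the class, over 53 counted steps, the shift has its median at +2.3 kcal/mol; +2.0 kcal/mol to +2.7 kcal/mol holds eight of ten; this step, one of those counted, lies inside that span. As to a further step of the class, its reaction energy at M06-2X/def2-TZVP plus 2.3 kcal/mol stands for the one at ωB97M-V/def2-TZVP; 0.4 kcal/mol is the margin, as far as that span reaches from the median; the margin tells how well the one level can stand in for the other in this class, not how accurate either is. Worked on this step, 26.0 kcal/mol plus 2.3 kcal/mol makes 28.3 kcal/mol: the value at ωB97M-V/def2-TZVP, to the tenth; the rule aside, 2.3 kcal/mol separates the value at M06-2X/def2-TZVP from the value at ωB97M-V/def2-TZVP.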